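The labelled bonds to make and break can all be read from this drawing: `C[CH2:7][CH:1](O)[C:6](=O)O>>C/[CH:7]=[CH:1]\O.O=[CH:6]O`. The steps of one class all share one pattern of changing bonds between the same elements; in this step a carbon-hydrogen bond forms, a carbon-carbon bond breaks, a carbon-hydrogen bond breaks and a carbon-carbon single bond becomes a double bond; the members are steps that start from one molecule, taken from two public data sets and computed anew. In the steps of one class the same bonds change and the same ones share an atom; the members have at most 10 non-hydrogen atoms.

The starting molecule is a hydroxy acid, a chain of four carbons that ends in a carboxylic acid group. C6 is the acid carbon, with its carbonyl oxygen and its hydroxyl group. C1, its neighbour in the chain, bears a hydroxyl group and one hydrogen. C7, the next carbon along, is a methylene carbon that bears the terminal methyl group, and H7 is one of its two hydrogens. H7 moves from C7 to C6: C7-H7 breaks and C6-H7 forms. C1-C6 breaks as well, and the acid carbon parts from the chain. At the saddle point the reacting atoms C1, C6, C7 and H7 form a ring of four atoms. One molecule gives two. The first is an enol: C1-C7 rises to a double bond, with the hydroxyl group on C1 and the methyl group on C7 drawn cis. The second is formic acid, in which C6 now bears the former H7 in place of C1.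

Gas phase, electronic energies, barriers from the minimum at the reactant end of the path; the geometries come from B3LYP-D3(BJ)/def2-SVP. +0.2 kcal/mol: by so much this step's barrier moves from M06-2X/def2-TZVP, 92.7 kcal/mol, to ωB97M-V/def2-TZVP, 92.9 kcal/mol. In its class, 309 steps computed alike, the same change comes to +0.2 kcal/mol in the median and to between -1.6 kcal/mol and +1.3 kcal/mol in eight of ten: this step lies inside that span. In the median the class hardly moves, by +0.2 kcal/mol: what matters is the allowance; for a next step computed alike expect the barrier at ωB97M-V/def2-TZVP within 1.8 kcal/mol of its barrier at M06-2X/def2-TZVP plus the class's median: it held in eight of ten or more of these steps. If nothing is added, this step's barrier at M06-2X/def2-TZVP is 0.2 kcal/mol off the one at ωB97M-V/def2-TZVP; the class's median added gives a sum of 92.9 kcal/mol, 0.0 kcal/mol away: within the allowance. This step is itself among the 309 steps counted.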